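I need the bonds that have to change, and they sit in this drawing: `COC(=O)O[C:3]1=[CH:1][C@:6](C)([C:5](C)=O)[CH:4]=[CH:2]1>>COC(=O)O[C:3]1=[CH:2][CH:4]=[C:6](C)[C@H:1]1[C:5](C)=O`. C1-C5 forms. C5-C6 breaks. That is the whole drawn traffic of sigma bonds. As drawn, from left to right, this step is a [1,5]-sigmatropic shift of an acyl group around a cyclopentadiene ring.

I read the structures. The ring has five atoms, all carbon. C5 is the carbonyl carbon of the acetyl group, and it starts on C6, which also carries a methyl group. C1 is a ring neighbour of C6. The acetyl group ends on C1, and the methyl group stays on C6. C3 keeps its carbonate oxygen throughout. The ring's double bonds move as well. C1-C3 drops to a single bond. C2-C4 drops to a single bond. C6-C4 rises to a double bond. C3-C2 rises to a double bond.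

Now the open questions. How high is the barrier? From where do I count it? What do other levels do to that number? What does a continuum medium do to it?

I fix the convention now: barriers are counted from the reactant at its lowest located minimum; unless something else is named they are given in electronic energy, in the gas phase, at ωB97M-V/def2-TZVP//B3LYP-D3(BJ)/def2-SVP. The calculation gives a 30.0 kcal/mol barrier in electronic energy above the reactant at its lowest located minimum at ωB97M-V/def2-TZVP//B3LYP-D3(BJ)/def2-SVP in the gas phase.

The reactant is one molecule, with no partners to separate. The count can also start at the minimum at the reactant end of the path. From that zero I have a 30.0 kcal/mol barrier in electronic energy above the minimum at the reactant end of the path at ωB97M-V/def2-TZVP//B3LYP-D3(BJ)/def2-SVP in the gas phase.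

Next I keep the geometries and change the level. With the saddle point and the minima on both sides kept as optimised at B3LYP-D3(BJ)/def2-SVP, the barrier in electronic energy above the reactant at its lowest located minimum in the gas phase comes to 26.5 kcal/mol at B3LYP-D3(BJ)/def2-SVP, 26.9 kcal/mol at B3LYP/6-31G(d), 28.9 kcal/mol at M06-2X/6-311+G(d,p), 28.9 kcal/mol at ωB97X-D/def2-SVP and 30.0 kcal/mol at ωB97M-V/def2-TZVP.

How far does each one sit from the level that made the geometries? I take them in turn. Set against B3LYP-D3(BJ)/def2-SVP, B3LYP/6-31G(d)//B3LYP-D3(BJ)/def2-SVP moves the barrier, counted from the reactant at its lowest located minimum, by 0.4 kcal/mol, which counts as about the same, both in electronic energy in the gas phase. Next, set against B3LYP-D3(BJ)/def2-SVP, M06-2X/6-311+G(d,p)//B3LYP-D3(BJ)/def2-SVP raises the barrier, counted from the reactant at its lowest located minimum, by 2.4 kcal/mol, both in electronic energy in the gas phase. Third, set against B3LYP-D3(BJ)/def2-SVP, ωB97X-D/def2-SVP//B3LYP-D3(BJ)/def2-SVP raises the barrier, counted from the reactant at its lowest located minimum, by 2.4 kcal/mol, both in electronic energy in the gas phase.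

The medium comes last, in four shifts. I start with the polar-named pair of runs for one solvent: going from the gas phase to a conductor-like polarizable continuum model of acetonitrile at B3LYP-D3(BJ)/def2-SVP, in electronic energy, moves the barrier, counted from the reactant at its lowest located minimum, by 0.7 kcal/mol, which counts as about the same. With the other model, going from the gas phase to the SMD (solvation model based on density) continuum model of acetonitrile at B3LYP-D3(BJ)/def2-SVP, in electronic energy, moves the barrier, counted from the reactant at its lowest located minimum, by 0.9 kcal/mol, which counts as about the same. I turn to the second solvent. Here, going from the gas phase to a conductor-like polarizable continuum model of toluene at B3LYP-D3(BJ)/def2-SVP, in electronic energy, moves the barrier, counted from the reactant at its lowest located minimum, by 0.3 kcal/mol, which counts as about the same. With its other model, going from the gas phase to the SMD (solvation model based on density) continuum model of toluene at B3LYP-D3(BJ)/def2-SVP, in electronic energy, moves the barrier, counted from the reactant at its lowest located minimum, by 0.3 kcal/mol, which counts as about the same.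

Where does the step lead? I find a reaction energy in electronic energy between the minima at the two ends of the path at B3LYP-D3(BJ)/def2-SVP in the gas phase that comes to -2.1 kcal/mol. The path has a reaction energy in electronic energy between the minima at the two ends of the path at ωB97M-V/def2-TZVP//B3LYP-D3(BJ)/def2-SVP in the gas phase that comes to -0.7 kcal/mol.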